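`N#CC[N:6]=[N+:8]=[N-:5].C[C:2]1=[CH:1]C1`

What does this step build from its two molecules, which bonds change, and where does it stand in its class? A cyanomethyl group sits on N6, a methyl group on C2 and a single hydrogen on C1 in the reaction as drawn, `N#CC[N:6]=[N+:8]=[N-:5].C[C:2]1=[CH:1]C1>>C[C@:2]12C[C@H:1]1[N:6](CC#N)[N:8]=[N:5]2`. As drawn, from left to right, this step is a 1,3-dipolar cycloaddition of an azide to an alkene. On the left stands the azide, a chain of three nitrogens running N6, N8, N5, with the formal positive charge on N8 and the formal negative charge on N5. Its partner is methylcyclopropene, a three-membered carbon ring that holds the C1-C2 double bond and a methylene joined to both C1 and C2. On the right stands a single neutral bicyclic molecule, in which a five-membered ring of C1, C2, N5, N8 and N6 shares C1 and C2 with the three-membered ring. The new bonds are N6-C1 and N5-C2. C1-C2 drops to a single bond, and N6-N8 drops to a single bond. In the product, N8 and N5 are joined by a double bond, N6 has three neighbours, and C2 carries no hydrogen. C1 and C2 are both drawn with a defined configuration.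

The energies are electronic, in the gas phase; only the level of the energy changes: the geometries are those of B3LYP-D3(BJ)/def2-SVP; by reaction energy is meant the difference between the separate, relaxed molecules of the two sides. For this step the calculation gives a reaction energy of -54.8 kcal/mol at B3LYP-D3(BJ)/def2-SVP and of -48.0 kcal/mol at B3LYP-D3(BJ)/def2-TZVP: the reaction energy shifts by +6.8 kcal/mol. Over 636 counted steps of this class, shifts run from +6.1 kcal/mol to +8.1 kcal/mol in eight cases of ten, with a median of +6.8 kcal/mol; among those counted, this step lies inside that span. As to a further step of the class, the class's rule gives its reaction energy at B3LYP-D3(BJ)/def2-TZVP as the one at B3LYP-D3(BJ)/def2-SVP plus 6.8 kcal/mol, with a margin of 1.3 kcal/mol (how far the span above reaches from its median); the margin is on the shift between the two levels alone, not on how accurate either level is. On this step -54.8 kcal/mol plus 6.8 kcal/mol gives -48.0 kcal/mol, which is the value computed at B3LYP-D3(BJ)/def2-TZVP to the tenth.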